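How high is the barrier on this step? Begin with the drawing: `[RhH2+:5]<-1<-2(<-[OH:1]C)(<-[CH2:6]=[CH:8]1CN([C@H]1CCC(c3c1cccc3)=[O:2])C1CCCC1)<-[P:7](c1c(cccc1)[P:3]2(C)C)(C)C>>[RhH+:5]<-1([C@H:8](CN([C@H]2CCC(c3c2cccc3)=[O:2])C2CCCC2)[CH3:6])(<-[OH:1]C)<-[P:7](c2c(cccc2)[P:3]1(C)C)(C)C`

What happens here is a hydride shift from a cationic rhodium dihydride to the end carbon of a bound alkene. Arrows mark atoms through which ligands lend electrons to the metal, and arrows from neighbouring carbons stand for one side-on hold. The origin of geometries and energies is the neural network potential OrbMol v2. At the start Rh5 carries bis(dimethylphosphino)benzene and methanol. Rh5 also holds H5, a second hydride and the alkene, which sits side-on through C6 and C8. C6 is the bare end carbon of that alkene. C8, its inner carbon, carries a methylene leading to a nitrogen, and that nitrogen bears a cyclopentyl ring and a six-membered ring fused to benzene, which also holds the ketone oxygen O2. H1 sits on the methanol oxygen. The alkene starts lined up with the bond from Rh5 to H5, so no turn is in the barrier.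

A forecaster worked from a note on the starting form, the drawing and the kind of step, with no number in hand. It reasoned that the single positive charge made the alkene a good donor (a mistake, as the charge leaves the bound alkene poorer in electrons) and Rh5 a good acceptor, and that with H5 already lined up with C6, a compact four-centre passage carried little directional penalty, so the barrier should be small. The main cost, it judged, lay in the alkene letting go of the metal and in the strain of a hindered secondary alkyl forming at C8, as H5 was heading for the unsubstituted end carbon C6 and left Rh5 on the carbon with the aminomethyl arm. The small methyl groups on phosphorus kept the crowding modest, it thought, yet this branched placement still made the metal-alkyl bond weaker than a linear one. Trading a weak alkene pi bond and a metal-hydride bond for a strong carbon-hydrogen bond and a metal-carbon bond pointed downhill, but it saw a formally five-coordinate product, only partly helped by an agostic contact from the new methyl group or a weak contact with the amine or ketone, limiting the gain. It pictured a fairly early but genuinely three-centred saddle, with Rh5-H5 stretched only a little from its usual length.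

Now the calculation. OrbMol v2 imitates ωB97M-V/def2-TZVPD; a small network taught at that level on similar steps corrected the electronic energies. The system carries a single positive charge in all, and no counterion was included. The zero is the starting form, with gas-phase electronic energy. The computation finds a barrier that comes to 3.1 kcal/mol. A single starting conformer underlies the barrier. The forecast of 7.0 kcal/mol for the barrier came out 3.9 kcal/mol too high. The saddle leaves 6.3 kcal/mol for the reverse step. The second minimum sits 3.2 kcal/mol below the first. On the end minus the start the forecaster gave -10.0 kcal/mol, which is 6.8 kcal/mol too low. Zero-point energy is left out of the electronic energies, and a hydrogen moves in this step.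

Turn next to the atoms themselves. C6-H5 forms while Rh5-H5 and Rh5-C6 turn into an agostic contact. Take the bond that carries the hydrogen first. In the reactant form Rh5-H5 is 1.58 Å, at the saddle point 1.62 Å, in the product form 1.87 Å. On Rh5-H5 at the saddle the forecaster offered 1.68 Å, which is 0.06 Å too long. The carbon receiving it comes next. Rh5-C6 goes from 2.25 Å in the reactant form to 2.23 Å at the transition state and to 2.33 Å in the product form. C6-H5 is 1.18 Å in the product form. No length is given for C6-H5 at the saddle point, where the method is less sure. At the end H5 and C6 are held by Rh5 in an agostic contact, which the drawing does not show. The inner carbon and the phosphorus atoms follow. At the transition state Rh5-C8 is 2.13 Å, in the product form 2.05 Å. C8-C6 reads 1.41 Å at the saddle, against 1.37 Å in the reactant form and 1.49 Å in the product form. Rh5-P3 goes from 2.36 Å through 2.31 Å at the transition state to 2.22 Å. Rh5-P7 moves from 2.25 Å through 2.30 Å at the saddle to 2.35 Å. Away from the metal, look at the methanol and the ketone. The contact H1···O2 is 1.9 Å at all three points. Forms with the ligands rearranged were not computed. Only this step of the cycle was calculated.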